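`C=C[N:1]=[N+:8]=[N-:6].COC(OC)[C:5]#[CH:7]`

A vinyl group sits on N1 of the azide `C=C[N:1]=[N+:8]=[N-:6]`, the end of a chain of three nitrogens, N1, N8 and N6. N8 in the middle of that chain bears a formal positive charge, and N6 at the other end bears a formal negative charge and carries no further group. In the alkyne `COC(OC)[C:5]#[CH:7]` the terminal carbon C7 bears one hydrogen, and its neighbour C5 bears a carbon that holds two methoxy groups and one hydrogen. The drawn product `C=C[n:1]1[n:8][n:6][c:5](C(OC)OC)[cH:7]1` joins N1 to C7 and N6 to C5. The step drawn here, read from left to right, is a 1,3-dipolar cycloaddition of an azide to an alkyne.

Two bonds form, N1-C7 and N6-C5. The product holds a five-membered ring of three nitrogens and two carbons. The vinyl group stays on N1, the carbon with the two methoxy groups stays on C5, and C7 keeps its hydrogen. The C7-C5 triple bond of the alkyne and the N8-N6 link of the azide both stand inside that ring in the product. In the drawing, N1 and N6 are the two nitrogens that gain a new partner, and C7 and C5 the two carbons; N8 gains none. The two new bonds differ in what stands beside them: N1-C7 joins the nitrogen with the vinyl group to the carbon with only a hydrogen, and N6-C5 joins the nitrogen with no group to the carbon with the methoxy-bearing substituent.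

For all that comes next, unless the sentence names something else, read every energy as electronic energy at B3LYP-D3(BJ)/def2-SVP in the gas phase and every barrier as measured from the complex of the two partners. As for bonds, bond orders are Wiberg bond orders in the IAO basis. Where does the transition state lie? The transition state is reached at 32% of the stretch of the path in which the bonds change. How high is the barrier? The calculation gives a barrier of 18.8 kcal/mol at B3LYP-D3(BJ)/def2-SVP in the gas phase, in electronic energy, above the complex of the two partners. Beside it stands a barrier of 23.5 kcal/mol at ωB97M-V/def2-TZVP//B3LYP-D3(BJ)/def2-SVP in the gas phase, in electronic energy, above the complex of the two partners. The path has a single stage.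

At the transition state the pairs to look at are N1 with C7 and N6 with C5, the atoms of the two new bonds. The point at 32% of the stretch of the path in which the bonds change has an electronic energy at B3LYP-D3(BJ)/def2-SVP in the gas phase of 18.8 kcal/mol above the complex of the two partners, with 2.21 Å for N1-C7 (bond order 0.27), 2.15 Å for N6-C5 (0.30). How far have the two forming bonds come by that point? At the transition state the two forming bonds stand, on average, at 22% of their change in bond order; under 40% counts as early and over 60% as late, so it is early; the per cent of the stretch measures something else, the place on the way.

Beyond the barrier the same pairs, N1 with C7 and N6 with C5, come up once more. The point at 96% of the stretch of the path in which the bonds change has an electronic energy at B3LYP-D3(BJ)/def2-SVP in the gas phase of 42.6 kcal/mol below the complex of the two partners, with 1.50 Å for N1-C7 (bond order 1.13), 1.40 Å for N6-C5 (1.24). The point at 96% of that stretch is not the path's end: its energy stands 27.1 kcal/mol above the minimum at the product end of the path. The step as a whole carries a -69.7 kcal/mol reaction energy at B3LYP-D3(BJ)/def2-SVP in the gas phase, in electronic energy, between the minima at the two ends of the path.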